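`Br[C:7]([CH:5]=[CH2:3])=[CH2:1].C1CC1[CH:2]=[O:4]>>Br[C:7]1=[CH:5][CH2:3][C@@H:2](C2CC2)[O:4][CH2:1]1`

`Br[C:7]([CH:5]=[CH2:3])=[CH2:1].COC(=O)[CH:2]=[O:4]>>COC(=O)[C@H:2]1[CH2:3][CH:5]=[C:7](Br)[CH2:1][O:4]1`

Each of the two reactions drawn here, read from left to right, is a hetero-Diels-Alder reaction of a diene with a heterodienophile.

What stays the same in both is the diene and the reacting part of its partner. The diene is a four-carbon chain with double bonds C7-C1 and C3-C5, joined through C5-C7, and a bromine on C7. Its open ends are C1 and C3. The partner in each case is an aldehyde, with its carbon C2 double-bonded to oxygen O4. In the cyclopropyl member the aldehyde carbon carries a three-membered carbon ring; in the methoxycarbonyl member it carries a methyl ester group, attached through the ester's carbonyl carbon. That group on C2 is the one change between the two, and it sits directly on a reacting atom, one that takes on a new bond. Two bonds form in each reaction: C3-C2 and C1-O4. No bond breaks outright as drawn. C7-C1, C3-C5 and C2-O4 each drop to a single bond, and C5-C7 rises to a double bond. The product of each is a six-membered ring of five carbons and one oxygen, with O4 bonded to C1 and C2. The bromine stays on C7, now a ring carbon double-bonded to C5, and the cyclopropyl or methoxycarbonyl group stays on C2, next to the ring oxygen.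

The two barriers have one kind of zero: the separated molecules; the kind of energy and the medium stay the same throughout: electronic energy, in the gas phase; two barriers that lie 1.0 kcal/mol or less apart count as too close to call; both levels are asked on one set of geometries, optimised at B3LYP-D3(BJ)/def2-SVP. The members are compared by their exo transition states, and the endo ones are left out.

At B3LYP-D3(BJ)/def2-SVP the calculation gives 26.0 kcal/mol for the cyclopropyl member and 14.1 kcal/mol for the methoxycarbonyl member: the two lie 11.9 kcal/mol apart, and the methoxycarbonyl member has the lower barrier.

For the cyclopropyl member the barrier at B3LYP-D3(BJ)/def2-TZVP is 28.9 kcal/mol, for the methoxycarbonyl member it is 17.4 kcal/mol; the methoxycarbonyl member's is the lower by 11.5 kcal/mol.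

From B3LYP-D3(BJ)/def2-SVP to B3LYP-D3(BJ)/def2-TZVP the cyclopropyl member's barrier moves by +2.9 kcal/mol and the methoxycarbonyl member's by +3.3 kcal/mol; taken as the methoxycarbonyl member's barrier less the cyclopropyl member's, the gap is -11.9 kcal/mol at B3LYP-D3(BJ)/def2-SVP and -11.5 kcal/mol at B3LYP-D3(BJ)/def2-TZVP, a move of 0.4 kcal/mol.

Across 509 counted pairs of 516 reactions in this class, 3.8 kcal/mol is the median size of a barrier's move and 0.3 kcal/mol that of a gap's; eight of ten gaps move by 0.9 kcal/mol or less; 357 of the pairs have a gap that is called at B3LYP-D3(BJ)/def2-SVP: at B3LYP-D3(BJ)/def2-TZVP the order is kept in 334 of these, turned round in 1 and too close to call in 22; this pair is among those counted.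

As for a further pair of this class, the gap at B3LYP-D3(BJ)/def2-SVP stands for the gap at B3LYP-D3(BJ)/def2-TZVP, give or take 0.9 kcal/mol in eight cases of ten; the barriers themselves move at least twice as far: 3.8 kcal/mol in the median against 0.3 kcal/mol; none of these numbers says how accurate either level is.

Worked on this pair: a move of 0.4 kcal/mol, within the 0.9 kcal/mol that eight of ten keep; the order of the two holds, with the methoxycarbonyl member the lower at B3LYP-D3(BJ)/def2-SVP as at B3LYP-D3(BJ)/def2-TZVP.

How often such an estimate holds was counted on some computed cases of the class; for further cases it may hold less often.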